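Look at the reactant with me, `C/[N:2]=[N:9]/[CH2:6][C:1](N)=O`. What sits around the reacting atoms? N2 carries a methyl group and is drawn with a double bond to N9. N9 is joined to the methylene carbon C6, and C6 holds the carbonyl carbon C1, which belongs to a primary amide group with its oxygen and its amino nitrogen. Now look at the product, `C[N:2]([N:9]=[CH2:6])[C:1](N)=O`. Where has the amide carbon gone? It stands on N2. So C1-N2 forms and C6-C1 breaks: the amide group moves along the chain from carbon to the remote nitrogen. In the drawings the double bond moves as well. C6-N9 rises to a double bond, and N9-N2 drops to a single bond. At the saddle point the reacting atoms C1, N2, N9 and C6 form a ring of four atoms.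

How high is the climb to that saddle point? And what does the number become when you keep the structures and change the level? You need a convention before any energy appears: barriers are counted from the minimum at the reactant end of the path; unless something else is named they are given in electronic energy, in the gas phase, at B3LYP-D3(BJ)/def2-SVP.

Start with the level that found the geometry, where the calculation yields a barrier in electronic energy above the minimum at the reactant end of the path at B3LYP-D3(BJ)/def2-SVP in the gas phase that comes to 56.9 kcal/mol. At the far end of the path you meet a -4.5 kcal/mol reaction energy in electronic energy between the minima at the two ends of the path at B3LYP-D3(BJ)/def2-SVP in the gas phase.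

Now move on to the second level. What comes out there? The single points give a barrier in electronic energy above the minimum at the reactant end of the path at B3LYP/def2-SVP//B3LYP-D3(BJ)/def2-SVP in the gas phase that comes to 57.4 kcal/mol, and at B3LYP-D3(BJ)/def2-SVP, in electronic energy, the D3(BJ) dispersion term moves the barrier, counted from the minimum at the reactant end of the path, by 0.5 kcal/mol, which counts as about the same. The two minima are then separated by a -3.6 kcal/mol reaction energy in electronic energy between the minima at the two ends of the path at B3LYP/def2-SVP//B3LYP-D3(BJ)/def2-SVP in the gas phase.

Now turn to the third level. On those structures you find a barrier in electronic energy above the minimum at the reactant end of the path at ωB97M-V/def2-TZVP//B3LYP-D3(BJ)/def2-SVP in the gas phase that comes to 57.7 kcal/mol. For the two ends of the path it returns a -0.7 kcal/mol reaction energy in electronic energy between the minima at the two ends of the path at ωB97M-V/def2-TZVP//B3LYP-D3(BJ)/def2-SVP in the gas phase. And the shift against the geometry's own level? Going from B3LYP-D3(BJ)/def2-SVP to ωB97M-V/def2-TZVP//B3LYP-D3(BJ)/def2-SVP, in electronic energy in the gas phase, moves the barrier, counted from the minimum at the reactant end of the path, by 0.9 kcal/mol, which counts as about the same.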